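Which bonds does the step `COC/[CH:1]=[CH:5]/COC/[CH:3]=[CH:8]/[CH:4]=[CH2:7]>>COC[C@H:1]1[CH2:7][CH:4]=[CH:8][C@H:3]2COC[C@@H:5]21` make and lose, and what does its open chain become? The step drawn here, read from left to right, is an intramolecular Diels-Alder reaction. C1 bears a methoxymethyl group and one hydrogen. Its double-bond partner C5 bears one hydrogen and a methylene group, and that methylene is linked through an ether oxygen to another methylene, which stands on C3. C3 and C8 each bear one hydrogen and share a double bond. C4 bears one hydrogen and shares a double bond with C7, the terminal methylene carbon. C8 and C4 are joined by a single bond. The reactant is an open chain with two ether oxygens and three carbon-carbon double bonds, two of them conjugated. On the product side, C7-C1 forms and C3-C5 forms as new bonds. C1-C5 drops to a single bond, C8-C3 drops to a single bond and C7-C4 drops to a single bond, and C4-C8 rises to a double bond. The product is a fused bicycle: C1, C7, C4, C8, C3 and C5 make a six-membered carbocycle, and C3, C5, their two methylene groups and the ether oxygen make a five-membered ring. In the product, C1, C3 and C5 each carry three carbons and one hydrogen, and C7 is a ring carbon with two hydrogens. Each reaction energy is taken between the reactant and the product, each at its lowest located minimum; the two levels differ in how the energy is computed, not in the structures: the geometries are those of B3LYP-D3(BJ)/def2-SVP; electronic energies in the gas phase are used throughout. The reaction energy of this step is -35.5 kcal/mol at B3LYP-D3(BJ)/def2-SVP, -38.8 kcal/mol at ωB97M-V/def2-TZVP: a shift of -3.3 kcal/mol. In this class, with 360 steps counted, the shift has its median at -3.7 kcal/mol; -4.9 kcal/mol to -2.0 kcal/mol holds eight of ten; this step is among those counted and lies inside that span. For a further step in this class, take 3.7 kcal/mol off its reaction energy at B3LYP-D3(BJ)/def2-SVP to estimate the one at ωB97M-V/def2-TZVP, with a margin of 1.7 kcal/mol (how far that span reaches from its median); what the margin covers is the shift's spread among the counted steps, not the error of either level. Worked on this step, -35.5 kcal/mol less 3.7 kcal/mol makes -39.2 kcal/mol, where ωB97M-V/def2-TZVP gives -38.8 kcal/mol; the difference, 0.4 kcal/mol, is inside the margin.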